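`C(CCC)[C@@H:4]([C@H:2](/C=C/C=C/[C@H]1N[C@@H](C)[C@H](O)CC1)O)[O:6][C:9](C)=[O:1]`

How high is the barrier of this step, and where does H2 sit at the saddle point: `C(CCC)[C@@H:4]([C@H:2](/C=C/C=C/[C@H]1N[C@@H](C)[C@H](O)CC1)O)[O:6][C:9](C)=[O:1]>>C(/C=C/[C@H]1N[C@@H](C)[C@H](O)CC1)=C\[C:2](=[CH:4]/CCCC)O.[OH:1][C:9](C)=[O:6]`?

On seeing these structures the forecaster thought of one concerted move inside the molecule, with the carbonyl oxygen O1 reaching back for H2. In kind, the step is a loss of acetic acid from an acetate. The forecaster expected cleavage of the carbon-oxygen bond to outrun the shift of the hydrogen. The forecaster pictured some positive charge on C4 and some negative charge on the acetate unit. The forecaster judged that the butyl chain on C4 would give only modest stabilisation. From that alone it reasoned that the barrier should be that of a simple secondary acetate.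

The forecaster reasoned that the hydroxyl group and the dienyl chain on C2 would weaken the bond from C2 to H2. It also expected the new double bond to extend the conjugation and to gain donation from the enol oxygen. The forecaster concluded that these effects should bring the barrier somewhat under that of an ordinary secondary acetate.

For the geometry the forecaster expected H2 to sit roughly central between C2 and O1. It argued that the weakened bond and the strongly basic acetate oxygen should mean substantial transfer of the hydrogen.

Now let us see what the calculation says, taking the two halves of your question in turn. OrbMol v2 (a neural network potential) yielded the coordinates and energies. The potential aims to copy ωB97M-V in def2-TZVPD. A small network trained on similar steps at the potential's target DFT level corrected the electronic energies. Gas-phase electronic energy is meant, counted from the minimum at the start of the path.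

Your first question was the height, and this step has a barrier of 46.1 kcal/mol. The blind guess of 44.0 kcal/mol for the barrier lies 2.1 kcal/mol under the calculated value. For the whole step there is a 1.5 kcal/mol reaction energy, between the path's two minima, the products lying together as one complex. One starting conformer lies behind the barrier.

Next, look at the heavy atoms. The reactant has C4-O6 measuring 1.45 Å at the path's reactant end, and the transition state has C4-O6 at 2.01 Å in the transition structure. GFN2-xTB provided the Wiberg bond orders. The transition state has C4-O6 with a bond order of 0.30. Around C9 it has C9-O1 with a bond order of 1.41 and O6-C9 with a bond order of 1.49. The carbon pair appears as C4-C2 with a bond order of 1.28. For H2 itself it has C2-H2 with a bond order of 0.45 and O1-H2 with a bond order of 0.34.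

Now your second question, where H2 sits. On the carbon side, the reactant has C2-H2 at 1.10 Å at the path's start, and the transition state has C2-H2 of length 1.29 Å in the transition state. The forecast of 1.30 Å for C2-H2 is 0.01 Å longer than the calculated value. On the oxygen side, the product has O1-H2 measuring 0.98 Å at the end of the path, and the transition state has O1-H2 at 1.34 Å in the transition state. The guess of 1.32 Å for O1-H2 is 0.02 Å shorter than the calculated value. Zero-point energy is left out of the electronic energies, and a hydrogen moves in this step.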